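Read the groups off the drawing: `c1[n:7]cc(-c2ccccc2)cc1-n1cc(-c2ccc(cc2)C(O)=O)nn1.[Br:9][CH2:4]c1ccc(F)cc1>>n1(-c2c[n+:7](cc(-c3ccccc3)c2)[CH2:4]c2ccc(F)cc2)cc(nn1)-c1ccc(cc1)C(O)=O.[Br-:9]`.

N7 is the nitrogen of a pyridine ring, and both ring carbons beside it carry hydrogen. One ring position beyond those carbons lies a phenyl group on one side and, on the other, a triazole ring bonded through one of its nitrogens. That triazole carries a benzene ring with a carboxylic acid group. C4 is a methylene carbon that holds Br9 and a fluorophenyl ring, and the fluorine is para to C4.

As drawn, the step is a displacement of halide from an alkyl halide by the ring nitrogen of a pyridine-type heteroarene.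

Which bonds change? N7-C4 forms and C4-Br9 breaks. In the product, N7 bears a formal positive charge and bromide is a separate anion.

How long are these two bonds at the transition state? For comparison with the drawn bromide, the calculation shows C4-Br9 of length 1.96 Å at the reactant end of the path. The saddle point shows 1.91 Å for N7-C4 and 2.61 Å for C4-Br9 at the saddle point. The product has N7-C4 at 1.49 Å at the path's product end.

What do the bonds look like in terms of bonding? GFN2-xTB provided both the charges and the Wiberg bond orders. The optimised saddle point has N7-C4 with a bond order of 0.40 at the saddle and C4-Br9 with a bond order of 0.41.

Which partner gives electrons to the other? The substrate has given up charge at the transition state, and the fluorobenzyl bromide has taken up charge at the transition state.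

How high is this step?

The origin of both energies and geometries is OrbMol v2 (a neural network potential). Gas-phase free energy (Grimme's treatment of low modes, 298 K, 1 atm) is meant, measured from the separated molecules, except where stated. For this step the computation yields a barrier of 40.8 kcal/mol. The path was followed from one starting conformer. The potential imitates ωB97M-V/def2-TZVPD.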